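On the board we have this pair, and we begin with what sits around the reacting atoms: `Fc1cc(c(c(c1)F)-c1c(n[c:5]([Cl:6])n1-c1ccc(Cl)cc1)Cl)F.[c:8]1([O-:4])ccc(cc1)F>>c1c(ccc(c1)-n1[c:5]([O:4][c:8]2ccc(F)cc2)nc(c1-c1c(F)cc(F)cc1F)Cl)Cl.[Cl-:6]`. C5 lies between two ring nitrogens and bears Cl6. One of those nitrogens carries a chlorine-bearing benzene ring, and the other carries no substituent. The ring carbon next to the substituted nitrogen holds the trifluorophenyl group, and the ring carbon next to the other nitrogen holds a second chlorine. On the other side of the board, O4 bears the negative charge and sits on C8 of the 4-fluorophenoxide. Two bonds matter as drawn: C5-O4 forms and C5-Cl6 breaks.

What happens here is an attack of an anion at a halogen-bearing aromatic carbon.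

What did the forecaster make of these structures? The forecaster reasoned that the ring would be a poor host for extra negative charge. It reasoned that the 4-fluorophenoxide would be a stabilised, fairly weak nucleophile. The forecaster thought the anion would bind strongly to the substrate. It reasoned that giving up those contacts and disturbing the ring would raise the barrier. It expected a saddle point lying fairly late in the oxygen's approach because the ring would accept charge poorly. It pictured the chlorine beginning to leave there, with C5-Cl6 stretched.

Now we turn to the optimised structure. The saddle point shows 1.84 Å for C5-O4 and 1.77 Å for C5-Cl6 at the saddle. For scale, the pictures on either side give C5-Cl6 of length 1.70 Å at the start of the path and C5-O4 at 1.35 Å in the path's last minimum. On the oxygen side, the blind guess of 1.85 Å for C5-O4 in the transition structure turned out 0.01 Å too long. The forecast of 2.10 Å for C5-Cl6 ended up 0.33 Å too long.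

Let us look at the bonds themselves. Charges and Wiberg bond orders are those of GFN2-xTB. We read a C5-O4 bond order of 0.44 in the transition structure and a C5-Cl6 bond order of 0.92.

Which partner gives electrons? The 4-fluorophenoxide has given up charge at the saddle point, and the substrate has taken up charge at the saddle point.

How high is the step? Both geometries and energies come from OrbMol v2 (a neural network potential). For the energies, the measure is gas-phase electronic energy, from the partners' complex, unless said otherwise. The calculation puts this step at an 11.8 kcal/mol barrier. The blind guess of 20.0 kcal/mol for the barrier was 8.2 kcal/mol too high. The barrier is that of one initial conformer.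

Where does the step end? For the two sides we have a -23.9 kcal/mol reaction energy, between the minima at either end, the products lying together as one complex. The potential was trained to match ωB97M-V/def2-TZVPD. To match DFT on similar steps, the energy of the saddle point was lowered by three tenths of a kcal/mol.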